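Start with the ring of atoms in which the bonds change, and with what has to be known to find it: the step as drawn, `CC/[CH:5]=[N+:9](/C)[O-:6].C[C:3]#[C:7]C(F)F>>CC[C@H:5]1[N:9](C)[O:6][C:3](C)=[C:7]1C(F)F`.

The step drawn here, read from left to right, is a 1,3-dipolar cycloaddition of a nitrone to an alkyne.

What do the structures give away? C5 carries the ethyl group, N9 a methyl group, and O6 the formal negative charge of the reactant. Across the way, C3 carries a methyl group and C7 the difluoromethyl group. Two bonds form, C5-C7 and O6-C3. C5-N9 drops to a single bond, and the triple bond C7-C3 is drawn double in the product. At the saddle point the reacting atoms C5, N9, O6, C3 and C7 form a ring of five atoms.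

A drawing holds no energy, so a sceptic asks where the structures came from. The saddle point and the minima on both sides were optimised at B3LYP-D3(BJ)/def2-SVP, and every other level here is a single point on those geometries. How high is the barrier at each level? What is the reaction energy at each? And by how much does each single point differ from the geometry's own level?

The level is B3LYP-D3(BJ)/def2-SVP in the gas phase, the energies are given in electronic energy and a barrier is counted from the complex of the two partners, unless something else is named.

The barrier to closing the ring comes first, as a 16.2 kcal/mol barrier in electronic energy above the complex of the two partners at B3LYP-D3(BJ)/def2-SVP in the gas phase. The next level differs from that one in its functional alone, and the calculation there arrives at a 17.9 kcal/mol barrier in electronic energy above the complex of the two partners at ωB97X-D/def2-SVP//B3LYP-D3(BJ)/def2-SVP in the gas phase. The third level keeps that functional and takes another basis set. On the same structures it yields a 19.8 kcal/mol barrier in electronic energy above the complex of the two partners at ωB97X-D/def2-TZVP//B3LYP-D3(BJ)/def2-SVP in the gas phase.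

Now the reaction energies, in the same order. The optimised minima give a -42.9 kcal/mol reaction energy in electronic energy between the minima at the two ends of the path at B3LYP-D3(BJ)/def2-SVP in the gas phase. Next comes a -49.1 kcal/mol reaction energy in electronic energy between the minima at the two ends of the path at ωB97X-D/def2-SVP//B3LYP-D3(BJ)/def2-SVP in the gas phase. The third entry is a -44.2 kcal/mol reaction energy in electronic energy between the minima at the two ends of the path at ωB97X-D/def2-TZVP//B3LYP-D3(BJ)/def2-SVP in the gas phase.

What, then, is the exact shift of each barrier? Set against B3LYP-D3(BJ)/def2-SVP, ωB97X-D/def2-SVP//B3LYP-D3(BJ)/def2-SVP raises the barrier, counted from the complex of the two partners, by 1.7 kcal/mol; both barriers are in electronic energy in the gas phase. For the remaining single point, set against B3LYP-D3(BJ)/def2-SVP, ωB97X-D/def2-TZVP//B3LYP-D3(BJ)/def2-SVP raises the barrier, counted from the complex of the two partners, by 3.6 kcal/mol; both barriers are in electronic energy in the gas phase.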